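`C[C@:6]1(F)[CH:2]=[CH:3][O:5]1`

Notes to self, substituents first. C6 carries a methyl group and a fluorine atom, and these two are the only groups other than hydrogen on any of the reacting atoms. C2 and C3 each carry one hydrogen, and O5 has just its two ring bonds. So all the substitution sits on the carbon end of the bond that breaks, and the oxygen end of that bond bears nothing extra. Written out with labels, the step is `C[C@:6]1(F)[CH:2]=[CH:3][O:5]1>>C/[C:6](F)=[CH:2]\[CH:3]=[O:5]`. The step drawn here, read from left to right, is a four-electron ring opening of a 2H-oxete.

Left side first. It is a ring of four atoms: going round, O5, C6, C2, C3 and back to O5. O5 is bonded to C6 and to C3, and C2 is bonded to C6 and to C3. The ring holds one double bond, between C2 and C3, so C3 is the alkene carbon on the oxygen side and C2 the alkene carbon next to C6. C6 is a stereocentre as drawn, with four different groups on it: O5, C2, the methyl group and the fluorine.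

Right side. The ring is gone and an open chain runs from C6 through C2 and C3 to O5. C3 and O5 now make up an aldehyde end, and C6 is an alkene carbon bearing the methyl group and the fluorine. The stereocentre of the left side has given way to a double bond of defined geometry, drawn with the methyl group and C3 cis across C2-C6, which puts the fluorine and C3 trans.

Now the bookkeeping. One bond breaks: O5-C6 breaks. No new bond forms between atoms that were apart, and the other three changes are changes of order between atoms already joined. O5-C3 rises to a double bond, and the ring oxygen becomes a carbonyl oxygen. C2-C6 rises to a double bond. C3-C2 drops to a single bond. Reactant and product are isomers, with the same atoms on both sides. The methyl group and the fluorine stay on C6, and each hydrogen stays on its carbon.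

Counted from the minimum at the reactant end of the path, the energies are electronic, at B3LYP-D3(BJ)/def2-SVP in the gas phase; how far a bond has come is measured by the share made of its change in Wiberg bond order from end to end of the path. 19.7 kcal/mol is the barrier, -28.0 kcal/mol the reaction energy. At the saddle point O5-C6 measures 2.02 Å (bond order 0.43). The breaking bond has come 55% of its way at the saddle point; the 209 steps of its class computed alike show a median of 48%, eight of ten between 45% and 57%: this step lies inside that span. These steps split at their median reaction energy, -27.6 kcal/mol: the more downhill half has its saddle points at a median of 48%, the other half at 50%: 2 points apart, the more downhill half the less far along, but step by step the tie is weak (a correlation of +0.23 between reaction energy and progress; under +0.50): in this class the two halves do not part clearly; this step is of the more downhill half. Three classes, computed alike and ordered by their median reaction energies, each with that median and, behind it, the median of how far the bonds have come at its saddle points: 57 steps of the kind a 1,3-dipolar cycloaddition of an azomethine imine to an alkyne: -58.7 kcal/mol, 24%; this step's own class, 209 steps: -27.6 kcal/mol, 48%; 46 steps of the kind a 1,3-shift of a silyl group from nitrogen to oxygen: +9.2 kcal/mol, 51%. On a next step of this step's class allow for 9 points to either side of the class's median: eight of ten or more of its steps lie within that.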